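`[H]/[N:9]=[N:2]/C(=O)CN.[NH3:1]`

What does exchanging the 2-aminoacetyl group on N2 for a formyl group do to the addition of ammonia across a nitrogen-nitrogen double bond? The 2-aminoacetyl member starts from `[H]/[N:9]=[N:2]/C(=O)CN`, the formyl member from `[H]/[N:9]=[N:2]/C=O`, and both react with ammonia, `[NH3:1]`. In both, N2-N1 forms, N9-H1 forms, N1-H1 breaks and N2-N9 drops to a single bond. The reacting atoms form a ring of four atoms at the transition state. The group that differs stands on N2 itself, an atom that gains a bond in this step.

Two things are open. What happens to the barrier? And what happens at the transition state, bond by bond?

For the energies, barriers are counted from the complex of the two partners; unless something else is named they are given in electronic energy, in the gas phase, at ωB97M-V/def2-TZVP//B3LYP-D3(BJ)/def2-SVP. In the calculation, going from the formyl member to the 2-aminoacetyl member lowers the barrier in electronic energy above the complex of the two partners at ωB97M-V/def2-TZVP//B3LYP-D3(BJ)/def2-SVP in the gas phase by 1.8 kcal/mol, from 46.2 kcal/mol to 44.4 kcal/mol.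

Now the transition states, where by bond order is meant the Wiberg bond order in the IAO basis, by charge the IAO charge, at B3LYP-D3(BJ)/def2-SVP. N2 carries the group that differs, and the new bond at N2 is N2-N1. How does N2-N1 stand against the two bonds to H1? N2-N1 is further along than N9-H1 at the transition state of the 2-aminoacetyl member, and at the transition state of the 2-aminoacetyl member, N1-H1 is less advanced than N2-N1. For the formyl group, N2-N1 is further along than N9-H1 at the transition state of the formyl member, and at the transition state of the formyl member, N1-H1 is less advanced than N2-N1. Along the path, the transition state is central in both members.

What of the shares of bond change and the charges on the other reacting atoms? Side by side, the two members are about the same in the share of its change in bond order that N9-H1 has made, the share of its change in bond order that N2-N1 has made, the share of its change in bond order that N1-H1 has made, the charge on H1, the charge on N1 and the charge on N9, all at the transition state. That leaves N2, the atom bearing the group. The optimised structures carry a charge of -0.05 e on N2 at the transition state of the 2-aminoacetyl member and a charge of -0.03 e on N2 at the transition state of the formyl member.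

Where does the step end? The reaction energy in electronic energy between the minima at the two ends of the path at ωB97M-V/def2-TZVP//B3LYP-D3(BJ)/def2-SVP in the gas phase for the formyl member, -11.9 kcal/mol, is lower than that for the 2-aminoacetyl member, -8.7 kcal/mol.

And how far does the effect on the barrier hang on the energy method? The 2-aminoacetyl member has a barrier of 41.0 kcal/mol in electronic energy above the complex of the two partners at B3LYP-D3(BJ)/def2-SVP in the gas phase for the 2-aminoacetyl member, and the formyl member has a barrier of 44.5 kcal/mol in electronic energy above the complex of the two partners at B3LYP-D3(BJ)/def2-SVP in the gas phase for the formyl member.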